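What can be read off the two structures before any number is known? The methyl member starts as `C=[C:9]([C:4](O)=[O:1])[C:6](C)=O` and the hydroxy member as `C=[C:9]([C:6](=O)O)[C:4](O)=[O:1]`. In each, C9 carries a methylene end, a carboxyl group built on C4, and an acyl carbon, C6. The step moves that acyl carbon: C6-C9 breaks and C6-O1 forms, O1 being the carbonyl oxygen of the carboxyl group on C4. The four atoms C9, C4, O1 and C6 make up the ring of the transition state. The products are `C=C=C(O)OC(C)=O` and `C=C=C(O)OC(=O)O`.

Where does the one change sit? It sits on C6 itself, the atom that gives up one bond and takes on another: a methyl group in one case, a hydroxy group in the other.

What would one expect from that alone? The forecaster pictured the step as an attack of O1 on the acyl carbon, and it reasoned that the ease of the step should depend on how readily C6 accepts the oxygen. The forecaster thought that a methyl group would leave C6 ready to accept. A hydroxy group was expected to feed its lone pair into the carbonyl group of C6, which should make that carbon a poorer acceptor and should reinforce its link to C9. The forecaster concluded that the acetyl group would migrate with the lower barrier. It reasoned that the gap should stay small, since the two transition states were assumed to share one geometry.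

Which energies are to be compared has to be fixed before anything else: barriers are counted from the minimum at the reactant end of the path; unless something else is named they are given in electronic energy, in the gas phase, at ωB97M-V/def2-TZVP//B3LYP-D3(BJ)/def2-SVP. On the order of the two barriers: the blind forecast that the methyl member would have the lower barrier holds: the barrier in electronic energy above the minimum at the reactant end of the path at ωB97M-V/def2-TZVP//B3LYP-D3(BJ)/def2-SVP in the gas phase for the hydroxy member, 82.1 kcal/mol, is higher than that for the methyl member, 65.6 kcal/mol. From one member to the other, the barrier in electronic energy above the minimum at the reactant end of the path at ωB97M-V/def2-TZVP//B3LYP-D3(BJ)/def2-SVP in the gas phase of the hydroxy member lies 16.5 kcal/mol above that of the methyl member. On the size of that gap: the blind forecast of 4.0 kcal/mol for the gap by which the methyl member would lie below the other, both barriers taken in electronic energy above the minimum at the reactant end of the path at ωB97M-V/def2-TZVP//B3LYP-D3(BJ)/def2-SVP in the gas phase, came out 12.5 kcal/mol too small.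

What does each transition state look like? The group stands on C6. The bond to ask about is C6-C9, and the calculation gives a difference there: C6-C9 at the transition state of the methyl member, 2.12 Å, is shorter than that bond at the transition state of the hydroxy member, 2.16 Å. How far has each bond come? For this question, bond orders are Wiberg bond orders in the IAO basis, at B3LYP-D3(BJ)/def2-SVP. By that count, the two members are about the same in the C6-O1 distance, the share of its change in bond order that C6-O1 has made and the share of its change in bond order that C6-C9 has made, all at the transition state. As for the place of the saddle point on the path, the transition state is late in both members.

Where does the step end in each case? According to the calculation, the reaction energy in electronic energy between the minima at the two ends of the path at ωB97M-V/def2-TZVP//B3LYP-D3(BJ)/def2-SVP in the gas phase for the hydroxy member, 49.5 kcal/mol, is higher than that for the methyl member, 40.7 kcal/mol.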